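I read the drawing: `C[N+:6](=[CH2:2])[N-:1]C(=O)C(F)(F)F.C/[CH:8]=[CH:3]/C>>C[N:6]1[CH2:2][C@H:8](C)[C@@H:3](C)[N:1]1C(=O)C(F)(F)F`. I take the left partner atom by atom. N1 carries the negative formal charge and a carbonyl group, and the carbonyl carbon carries a trifluoromethyl group. N6 sits next to N1, carries the positive formal charge and bears a methyl group. C2 is a methylene end, double-bonded to N6. That settles the first molecule.

Now the second partner. C8 and C3 are joined by a double bond. Each of them carries one methyl group and one hydrogen, and the drawing has the two methyl groups trans across that double bond. Nothing else is in this molecule.

Next I compare the two sides of the arrow. C2-C8 forms. N1-C3 forms. C2-N6 drops to a single bond, and C8-C3 drops to a single bond. The methyl group on N6 and the carbonyl group on N1 stay where they are. The product as drawn holds a five-membered ring. That is my inventory of the drawing, and I move on.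

The step drawn here, read from left to right, is a 1,3-dipolar cycloaddition of an azomethine imine to an alkene.

I need a common footing for the numbers. The level is B3LYP-D3(BJ)/def2-SVP in the gas phase, the energies are given in electronic energy and a barrier is counted from the complex of the two partners, unless something else is named. The charges are IAO charges and the bond orders are of Wiberg's kind, in the IAO basis.

I fix my eye on two atom pairs: C2 and C8, then N1 and C3. At 2% of the stretch of the path in which the bonds change, the electronic energy at B3LYP-D3(BJ)/def2-SVP in the gas phase is 3.4 kcal/mol above the complex of the two partners, with C2-C8 at 2.65 Å (bond order 0.08), N1-C3 at 2.64 Å (0.06).

Where does the transition state lie on this stretch? The transition state is reached at 36% of the stretch of the path in which the bonds change. That saddle point carries an 8.9 kcal/mol barrier at B3LYP-D3(BJ)/def2-SVP in the gas phase, in electronic energy, above the complex of the two partners. Beside it I set a 13.0 kcal/mol barrier at ωB97M-V/def2-TZVP//B3LYP-D3(BJ)/def2-SVP in the gas phase, in electronic energy, above the complex of the two partners.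

How far have the bond changes come at that saddle point? Judged by how far the bond changes have come at the transition state, 32% on average (under 40% early, over 60% late), the transition state is early; the per cent of the stretch says where it lies on the way, which is another measure.

Which of the two new bonds has come further there? C2-C8 is further along than N1-C3 at the transition state.

Do C2-C8 and N1-C3 change together or one after the other? Along the path N1-C3 lags behind C2-C8. I pin that down bond by bond. C2-C8 has made half of its change by 41% of the stretch of the path in which the bonds change. N1-C3 has made half of its change by 60% of that stretch. Along the path the bonds change in one stage.

Past the saddle point I go back to the same two atom pairs, C2 and C8, then N1 and C3. At 49% of the stretch of the path in which the bonds change, the electronic energy at B3LYP-D3(BJ)/def2-SVP in the gas phase is 6.3 kcal/mol above the complex of the two partners, with C2-C8 at 1.89 Å (bond order 0.64), N1-C3 at 2.29 Å (0.36). The point at 49% of that stretch is not the path's end: its energy stands 41.9 kcal/mol above the minimum at the product end of the path. The step carries a -35.6 kcal/mol reaction energy at B3LYP-D3(BJ)/def2-SVP in the gas phase, in electronic energy, between the minima at the two ends of the path.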